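`C[N+:9]([CH-:6][C:3](C(F)(F)F)=[CH2:2])=[CH2:1]>>C[N:9]1[CH:6]=[C:3](C(F)(F)F)[CH2:2][CH2:1]1`

`CC(C)(C)O[C:3](=[CH2:2])[CH-:6][N+:9](C)=[CH2:1]>>CC(C)(C)O[C:3]1=[CH:6][N:9](C)[CH2:1][CH2:2]1`

The two reactions shown share their class: either one, taken from left to right as drawn, is a 1,5-electrocyclisation of a C-vinyl azomethine ylide.

A single group separates the two structures: the trifluoromethyl member carries a trifluoromethyl group where the tert-butoxy member carries a tert-butoxy group, the latter bound through its oxygen. On the left-hand side of each reaction stands an open-chain azomethine ylide, drawn with a positive formal charge on N9 and a negative formal charge on C6. Its reacting atoms form the chain C1, N9, C6, C3, C2, with double bonds N9-C1 and C3-C2 and a single bond C6-C3. The right-hand side is a neutral cyclic amine. Its ring has five members. In both reactions the right-hand side has one bond that the left-hand side lacks: C1-C2, the new single bond joining the two ends of the chain. N9-C1 and C3-C2 stand there as single bonds, and C6-C3 as a double bond; the drawing shows no pair of atoms parted. On each side of both reactions the changed group sits directly on C3, an atom whose bonds change. C3 also stands next to C2, one end of the new bond.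

One definition serves both members: right-hand side less left-hand side, taken between the reactant and the product, each at its lowest located minimum; a difference of 1.0 kcal/mol or less is too close to call; above that, the lower reaction energy is the more negative or less positive one; in the solvent model no structure is relaxed again: reactants and products stand as optimised in the gas phase; what is compared throughout is the electronic reaction energy at B3LYP-D3(BJ)/def2-SVP.

For the reaction energy in the gas phase the calculation returns -41.1 kcal/mol for the trifluoromethyl member and -35.6 kcal/mol for the tert-butoxy member; the difference comes to 5.5 kcal/mol, and the lower value belongs to the trifluoromethyl member.

The trifluoromethyl member's reaction energy in a conductor-like polarizable continuum model of toluene amounts to -40.4 kcal/mol, the tert-butoxy member's to -34.6 kcal/mol; the trifluoromethyl member's reaction energy is the lower of the two, by 5.8 kcal/mol.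

Subtracting the trifluoromethyl member's reaction energy from the tert-butoxy member's gives the energy of a formal exchange: the tert-butoxy member's reaction forwards, the trifluoromethyl member's backwards.

The trifluoromethyl member's reaction energy shifts by +0.7 kcal/mol between the gas phase and the conductor-like model of toluene; the tert-butoxy member's shifts by +1.0 kcal/mol; the difference reads +5.5 kcal/mol in the gas phase and +5.8 kcal/mol in the conductor-like model of toluene and so changes by 0.3 kcal/mol.

In this class, where 122 pairs of 78 reactions are counted, 0.4 kcal/mol is the median size of a difference's change, 0.9 kcal/mol that of a reaction energy's shift; in eight pairs out of ten the change is 0.7 kcal/mol or less; 107 pairs can be ranked in the gas phase, and in the conductor-like model of toluene the ranking is unchanged in 100, reversed in none and lost, as too close, in 7; this pair is part of that count.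

Looking ahead to the next pair of this class, the difference in the gas phase is kept as the estimate in the conductor-like model of toluene, with 0.7 kcal/mol either way covering eight cases out of ten; in 100 of the 107 ranked pairs the lower member stays the same; the 0.4 kcal/mol of a difference compares with 0.9 kcal/mol for a reaction energy on its own: at least double; what is measured is the change of medium, not the error of the continuum model.

This pair's own difference changes by 0.3 kcal/mol between the two settings, within the rule's 0.7 kcal/mol; in the gas phase as in the conductor-like model of toluene, the lower reaction energy belongs to the trifluoromethyl member.

How often such an estimate holds was counted on some computed cases of the class; for further cases it may hold less often.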